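`Br[C:4]([CH:2]=[CH2:5])=[CH2:8].COC[C:9](C)=[S:7]>>COC[C@@:9]1(C)[CH2:8][C:4](Br)=[CH:2][CH2:5][S:7]1`

`Br[C:4]([CH:2]=[CH2:5])=[CH2:8].C[C:9](C1CC1)=[S:7]>>C[C@:9]1(C2CC2)[CH2:8][C:4](Br)=[CH:2][CH2:5][S:7]1`

Each of the two reactions drawn here, read from left to right, is a hetero-Diels-Alder reaction of a diene with a thiocarbonyl compound.

The methoxymethyl member carries a methoxymethyl group on C9 of the thiocarbonyl compound where the cyclopropyl member carries a cyclopropyl group; that is the single change between the two structures. Every other atom of the two drawings is shared. The diene has its four carbons in the sequence C8, C4, C2, C5, with double bonds at C8-C4 and C2-C5 and a bromine atom on C4, an inner carbon of the chain. The thiocarbonyl partner has a carbon-sulfur double bond, C9-S7, and C9 also bears a methyl group in both members. In both reactions two bonds form, C8-C9 and C5-S7, and the drawings mark no bond as broken. C8-C4, C2-C5 and C9-S7 each drop to a single bond, and C4-C2 rises to a double bond. The changed group therefore stands directly on an atom that gains a bond. Each product is a six-membered ring of five carbons and one sulfur, with S7, C5, C2, C4, C8 and C9 in order around it. Bromine remains on C4, and C9, bonded to sulfur, is a ring carbon with no hydrogen, bearing the methyl group and the changed group, drawn with one configuration.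

Two barriers that lie 1.0 kcal/mol or less apart count as too close to call; one set of geometries, from B3LYP-D3(BJ)/def2-SVP, serves both kinds of energy, and the harmonic frequencies come from there too; the level and the medium stay the same throughout: B3LYP-D3(BJ)/def2-SVP, in the gas phase; a barrier means, for both members, the height above the separated molecules; 298.15 K and 1 atm, ideal gas, are the conditions of the free energies; the free energy, unlike the electronic energy, counts that two separate molecules give up free motion to reach one saddle point.

The methoxymethyl member's barrier stands at 2.6 kcal/mol and the cyclopropyl member's at 8.1 kcal/mol in electronic energy: the methoxymethyl member has the lower barrier, by 5.5 kcal/mol.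

The barriers in free energy are 18.5 kcal/mol for the methoxymethyl member and 23.1 kcal/mol for the cyclopropyl member: the two lie 4.6 kcal/mol apart, and the methoxymethyl member has the lower barrier.

Going from electronic energy to free energy, the barrier of the methoxymethyl member moves by +15.9 kcal/mol, that of the cyclopropyl member by +15.0 kcal/mol: the gap (the cyclopropyl member's barrier less the methoxymethyl member's) goes from +5.5 kcal/mol to +4.6 kcal/mol and so moves by 0.9 kcal/mol.

With 80 pairs of 107 reactions of this class counted, by size, the median move is 14.8 kcal/mol for a barrier and 0.2 kcal/mol for a gap, and eight gaps of ten move by 0.6 kcal/mol or less; of the 57 pairs with a called gap in electronic energy the order is the same in free energy for 54, the other way round for none and too close to call for 3; this pair is among those counted.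

With a further pair of the class in view, the estimate of the gap in free energy is the gap in electronic energy, to within 0.6 kcal/mol in eight cases of ten; the barriers themselves move at least twice as far: 14.8 kcal/mol in the median against 0.2 kcal/mol; these numbers are on the change of the kind of energy alone, not on how true the harmonic treatment is.

Here the gap moves by 0.9 kcal/mol, which is beyond the allowance of 0.6 kcal/mol; and the order stands: the lower barrier is the methoxymethyl member's in electronic energy and in free energy.

How often such an estimate holds was counted on some computed cases of the class; for further cases it may hold less often.

Outside that comparison, on the same geometries, the more reliable ωB97M-V/def2-TZVP gives electronic barriers of 9.9 kcal/mol for the methoxymethyl member and 14.9 kcal/mol for the cyclopropyl member.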